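At the reactant end of the path, before any bond has started to change, there is one molecule, `C[Si](C)(C)C[n:5]1[n:6][n:4][c:2](C)[n:7]1`. The whole step as drawn runs `C[Si](C)(C)C[n:5]1[n:6][n:4][c:2](C)[n:7]1>>C[Si](C)(C)C[N-:5][N+:7]#[C:2]C.[N:4]#[N:6]`. As drawn, from left to right, this step is a loss of dinitrogen from a 2,5-disubstituted tetrazole to a nitrile imine.

What is the reactant made of? It is a five-membered ring of four nitrogen atoms and one carbon atom. Going round the ring, N5 is joined to N6, N6 to N4, N4 to C2, C2 to N7, and N7 back to N5. The one carbon of the ring, C2, thus has two nitrogen neighbours, N4 and N7.

Which groups does the ring carry? There are two. C2 bears a methyl group. N5 bears a methylene group, and that methylene is joined to a silicon atom with three methyl groups of its own. N4, N6 and N7 carry no substituent. N6, the ring neighbour of N5 on one side, and N4, the ring neighbour of C2, are bonded to each other, and N7 stands between C2 and N5 on the other side of the ring.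

Which bonds break? Two do, C2-N4 and N5-N6. Both are bonds of the ring, and with both of them gone the ring is open. No bond forms between atoms that were apart in the reactant.

What becomes of the atoms? N4 and N6 leave as `[N:4]#[N:6]`, a molecule of dinitrogen, drawn with a triple bond between them. Neither atom takes anything with it. The three remaining ring atoms make up the open chain of `C[Si](C)(C)C[N-:5][N+:7]#[C:2]C`, in which C2 is joined to N7 and N7 is joined to N5.

How is that chain drawn? C2-N7 stands there as a triple bond. N7 has a formal positive charge and N5 a formal negative charge. The substituents stay where they were: the methyl group is still on C2, at one end of the chain, and the methylene with its silicon group is still on N5, at the other end.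

Energies are electronic, at B3LYP-D3(BJ)/def2-SVP in the gas phase, counted from the minimum at the reactant end of the path; how far a bond has come means the share made of its change in Wiberg bond order between the path's two ends. 45.3 kcal/mol is the barrier, +26.3 kcal/mol the reaction energy. At the saddle point C2-N4 measures 1.83 Å (bond order 0.51) and N5-N6 measures 2.14 Å (bond order 0.35). On the mean the two breaking bonds have come 69% of their way at the saddle point; the 74 steps of its class computed alike show a median of 68%, eight of ten between 67% and 71%: this step lies inside that span. Cut in two at their median reaction energy, +20.4 kcal/mol, these steps stand so: the less uphill half has its saddle points at a median of 68%, the other half at 69%: within a point of each other: in this class the two halves do not part; this step is of the more uphill half. Its class beside two others computed alike, in the order of their median reaction energies; each gives that median and the median of how far the bonds have come at the saddle points: 223 steps of the kind a 1,3-dipolar cycloaddition of a nitrone to an alkyne: -43.3 kcal/mol, 31%; 45 steps of the kind a 1,3-dipolar cycloaddition of an azimine to an alkene: -26.9 kcal/mol, 39%; this step's own class, 74 steps: +20.4 kcal/mol, 68%. Within 3 points of the median of this step's class: there lie eight of ten or more of its steps, and so much a next step of the class has to allow for.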